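What can be read off the drawing alone? The reactant `C[c:3]1[cH:1][cH:7][c:4](O)[nH]1` is a five-membered ring of four carbons and one nitrogen. C3 and C4 are the two carbons bonded to the ring nitrogen. C3 bears a methyl group, C4 bears a hydroxyl group, and the nitrogen carries a hydrogen. C7 and C1 are the two remaining ring carbons, each with one hydrogen; C7 is bonded to C4 and C1 to C3. In the product `C[C@@:3]12[CH:1]=[CH:7][C@:4]1(O)N2` there is a new bond, C4-C3, which forms across the ring. C3, C4 and the nitrogen then make a three-membered ring, and C3, C4, C7 and C1 make a four-membered ring that shares the C4-C3 edge. The one carbon-carbon double bond drawn in the product lies between C7 and C1.

What would a reader expect who has only these drawings? The forecaster reasoned that the delocalized ring of the reactant would have to be given up. It reasoned that the product would be costly, with its two small fused rings and the new bond as their shared edge. The forecaster thought that the methyl and hydroxyl groups would be pushed toward each other as the bond closes. From all this it expected a very high barrier and a strongly endothermic step. The forecaster inferred that the transition state should be late and should look like the product. The forecaster argued that the path should run in one stage, since it pictured only one bond forming and no hidden second event.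

What has to be fixed before any number is quoted? For the energies, barriers are counted from the minimum at the reactant end of the path; unless something else is named they are given in electronic energy, in the gas phase, at B3LYP-D3(BJ)/def2-SVP. For the bonds, bond orders are Wiberg bond orders in the IAO basis.

Now the path itself, with the eye on the distance between the two carbons beside nitrogen. The calculation gives a point in the opening part of the stretch: 25% into the stretch of the path in which the bonds change, the electronic energy at B3LYP-D3(BJ)/def2-SVP in the gas phase stands at 104.5 kcal/mol above the minimum at the reactant end of the path; C4-C3 is 1.98 Å long (bond order 0.34). Where along this stretch is the top? According to the calculation, the transition state lies at 32% of the stretch of the path in which the bonds change. On the position: the blind forecast that the transition state would be late does not hold: judged by how far the bond changes have come, the transition state is early.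

How high is that top? The calculation gives a barrier of 104.7 kcal/mol in electronic energy above the minimum at the reactant end of the path at B3LYP-D3(BJ)/def2-SVP in the gas phase. On the same geometry a second method gives a barrier of 102.2 kcal/mol in electronic energy above the minimum at the reactant end of the path at ωB97M-V/def2-TZVP//B3LYP-D3(BJ)/def2-SVP in the gas phase. On the height: the blind forecast of 65.0 kcal/mol for the barrier in electronic energy above the minimum at the reactant end of the path at B3LYP-D3(BJ)/def2-SVP in the gas phase came out 39.7 kcal/mol too low.

What remains to be checked is the product end, again at the bond across the ring and at the energy that goes with it. The calculation gives this: 92% into the stretch of the path in which the bonds change, the electronic energy at B3LYP-D3(BJ)/def2-SVP in the gas phase stands at 90.8 kcal/mol above the minimum at the reactant end of the path; C4-C3 is 1.55 Å long (bond order 0.84). On the shape of the path: the blind forecast that the path would run in one stage holds: the path runs in one stage.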